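`CC(C)(C)[C:8]1=[CH:6][C@H:2]2[O:9][C:10](=O)[C@:4]1(F)[CH:5]=[CH:3]2>>O=[C:10]=[O:9].CC(C)(C)[c:8]1[c:4](F)[cH:5][cH:3][cH:2][cH:6]1`

`COc1ccc([C:8]2=[CH:6][C@@H:2]3[O:9][C:10](=O)[C@@:4]2(F)[CH:5]=[CH:3]3)cc1>>O=[C:10]=[O:9].COc1ccc(-[c:8]2[c:4](F)[cH:5][cH:3][cH:2][cH:6]2)cc1`

Each of the two reactions drawn here, read from left to right, is a retro-Diels-Alder loss of carbon dioxide from the bicyclic adduct of a 2-pyrone and an alkyne.

Both reactions start from the same bicyclic core. Two bridgehead carbons, C2 and C4, are linked by three bridges of two atoms each. One bridge is the lactone unit, with O9 bonded to C2 and the carbonyl carbon C10 bonded to C4. The other two bridges are alkenes: C5-C3 and C8-C6. C4 carries the fluorine, and C2 carries a hydrogen.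

The chemistry at the core is the same for both. C4-C10 breaks and C2-O9 breaks, and no bond forms between atoms that started apart. The lactone bridge leaves as carbon dioxide, with O9-C10 rising to a double bond. The six carbons left behind, C2, C3, C5, C4, C8 and C6, make up a benzene ring, and the fluorine stays on C4.

The one group that changes sits on C8. In the tert-butyl member, that group is a tert-butyl group, attached through its quaternary carbon. In the 4-methoxyphenyl member, it is a benzene ring attached through one ring carbon, with a methoxy group para to that link. C8 belongs to neither broken bond, but it is bonded directly to C4, an atom that does lose a bond. C6 stands between C8 and the other bridgehead, C2.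

Each reaction gives carbon dioxide and a fluorinated arene with the varied group on the ring carbon next to the fluorine. From the tert-butyl member, that arene is a tert-butyl fluorobenzene. From the 4-methoxyphenyl member, it is a biphenyl with fluorine on one ring and methoxy on the other.

Each structure is the one optimised in the gas phase, with the solvent model added by a single-point calculation; for either member a barrier is the height above the reactant at its lowest located minimum; gaps of 1.0 kcal/mol or less are left uncalled; all barriers here are electronic energies from one level, B3LYP-D3(BJ)/def2-SVP.

In the gas phase the barrier is 13.0 kcal/mol for the tert-butyl member and 11.8 kcal/mol for the 4-methoxyphenyl member, a gap of 1.2 kcal/mol with the 4-methoxyphenyl member as the lower.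

For the tert-butyl member the barrier in a conductor-like polarizable continuum model of acetonitrile is 11.7 kcal/mol, for the 4-methoxyphenyl member it is 10.6 kcal/mol: the 4-methoxyphenyl member has the lower barrier, by 1.1 kcal/mol.

The change from the gas phase to the conductor-like model of acetonitrile moves the tert-butyl member's barrier by -1.3 kcal/mol and the 4-methoxyphenyl member's by -1.2 kcal/mol; with its sign, as the 4-methoxyphenyl member's barrier less the tert-butyl member's, the gap reads -1.2 kcal/mol and then -1.1 kcal/mol: a move of 0.1 kcal/mol.

Across 329 counted pairs of 247 reactions in this class, the median size of a barrier's move is 1.0 kcal/mol, that of a gap's move 0.4 kcal/mol; 0.7 kcal/mol or less is the move of eight gaps in ten; of the 129 pairs with a called gap in the gas phase the order is the same in the conductor-like model of acetonitrile for 109, the other way round for none and too close to call for 20; this pair is among those counted.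

If a further pair of this class is in question, the estimate of the gap in the conductor-like model of acetonitrile is the gap in the gas phase, to within 0.7 kcal/mol in eight cases of ten; the barriers themselves move at least twice as far: 1.0 kcal/mol in the median against 0.4 kcal/mol; these numbers leave aside how near the continuum model comes to the truth.

For this pair the gap's move is 0.1 kcal/mol: within the 0.7 kcal/mol that covers eight cases of ten; the 4-methoxyphenyl member has the lower barrier in the gas phase and in the conductor-like model of acetonitrile alike: the order holds.

How often such an estimate holds was counted on some computed cases of the class; for further cases it may hold less often.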